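In `C[C:9](C#N)=[N+:2]=[N-:1].C1COC([C:8]#[N:6])O1>>C[C@@:9]1(C#N)[N:2]=[N:1][N:6]=[C:8]1C1OCCO1`, which bonds have to be made and broken, and how far does the barrier depend on the kind of calculation?

The step drawn here, read from left to right, is a 1,3-dipolar cycloaddition of a diazo compound to a cyano group.

Two bonds have to be made, C9-C8 and N1-N6, and as drawn none has to be broken. Take the diazo compound `C[C:9](C#N)=[N+:2]=[N-:1]`: C9 bears a methyl group and a cyano group and is double-bonded to N2, which carries the positive formal charge, while the terminal N1 carries the negative one. Its partner `[N:6]#[C:8]C1OCCO1` has the reacting cyano group, C8 triple-bonded to N6, on a ring of two oxygens and three carbons; C8 is bonded to the ring carbon between the two oxygens. C9-N2 drops to a single bond, and C8-N6 drops to a double bond. The product `C[C@@:9]1(C#N)[N:2]=[N:1][N:6]=[C:8]1C1OCCO1` has a new ring of five atoms, C9, N2, N1, N6 and C8, and carries no formal charges. C9 is now a stereocentre bearing the methyl group, the cyano group, N2 and C8.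

Geometries from B3LYP-D3(BJ)/def2-SVP; on them electronic energies in the gas phase, barriers from the separated molecules. Between B3LYP-D3(BJ)/def2-SVP and B3LYP-D3(BJ)/def2-TZVP this step's barrier moves by +4.1 kcal/mol: from 13.9 kcal/mol to 18.0 kcal/mol. In its class 57 steps are computed alike, median move +3.5 kcal/mol; eight of ten moves range from +2.4 kcal/mol to +7.0 kcal/mol: this step lies inside that span. Take what B3LYP-D3(BJ)/def2-SVP gives for the barrier of a next step computed alike, add the class's median, and the result estimates the B3LYP-D3(BJ)/def2-TZVP barrier within an allowance of 3.5 kcal/mol: of the steps counted, eight of ten or more bear that out. Left as they are, this step's two barriers are 4.1 kcal/mol apart; after the median is added the sum, 17.4 kcal/mol, stands 0.6 kcal/mol away, within the allowance. This step does not belong to the 57 steps counted.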